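Chlorines sit beside both axes, and I begin with them. First I draw `CCC[CH2:3][CH2:4][c:5]1[n:2](-[c:7]2[c:11]([Cl:8])cc(C(F)(F)F)c[c:12]2[Cl:9])[n:10]n[cH:6]1`, compound P. I see a five-membered ring with three nitrogens in a row, and N2, at one end of that row, is bonded to C7 of a six-membered ring. Cl8 is on C11 and Cl9 is on C12. Then I draw `CCCc1n(Cc2ccc(-c3ccccc3-c3nn[nH]n3)cc2)[c:20]([C:13](=O)O)[c:14](-[n:17]2[c:15](Cl)cc[c:18]2[Cl:16])[n:19]1`, compound Q. Here N17 of a five-membered ring is bonded to C14 of a second five-membered ring, which holds two nitrogens. Cl16 is on C18, and the other chlorine is on C15. Each shows a biaryl-type turn through the plane. The likeness is plain: each axis joins a ring nitrogen to a ring carbon, with a chlorine-bearing ring at one end. The differences sit at the axis too. In compound P the axis nitrogen lies in the ring opposite the chlorines, while in compound Q it lies in the ring that holds them. Compound P has a six-membered ring where compound Q has a five-membered one. Both geometries and energies were computed with OrbMol v2 (a neural network potential). Which of the two has the higher barrier? I take compound P first and list its neighbours. Of the four atoms beside the axis of compound P, N10 is bare, C5 bears a methylene carbon, C11 bears a chlorine and C12 bears a chlorine. I follow the chain on C5: C4 is bonded to C3 and H4, and the pentyl chain runs on from there. At the top of the barrier C5 of compound P faces C11 and N10 faces C12. Now I turn to the numbers. Barriers start from the starting minimum, in gas-phase electronic energy. The turn passes through a saddle point 32.9 kcal/mol above the start for compound P. Each barrier comes from one starting conformer only. The angle between the two ring planes of compound P goes from about 70° in the starting form to 5° at the top of the barrier and to about 70° in the final form. The torsion C5-N2-C7-C12 of compound P is -179° at the top of the barrier. At the top of the barrier, where C5 of compound P meets C11, H4···Cl8 is down to 2.49 Å. Where N10 of compound P passes C12, the nearest approach is N10···Cl9 at 2.70 Å. The angle N2-C7-C11 of compound P reads 125° at the top of the barrier, against 121° in the starting form and 121° in the final form. At the top of the barrier the torsion C3-C4-C5-C6 of compound P comes to -10°; a turn about C4-C5 of compound P comes with the motion. The end of compound P lies at 0.1 kcal/mol against the start, which counts as level. The potential aims to copy ωB97M-V in def2-TZVPD. I move to the second drawing and again list the neighbours. Of the four atoms beside the axis of compound Q, C20 bears an acyl carbon, N19 is bare, C18 bears a chlorine and C15 bears a chlorine. That acyl carbon, C13, belongs to a carboxylic acid group. In the flat form of compound Q C18 lines up with N19, and C15 with C20. I find a saddle point 20.6 kcal/mol above the start for compound Q. The twist of one ring against the other of compound Q reads 2° at the top of the barrier, against about 75° in the starting form and about 80° in the final form. Where C18 of compound Q passes N19, the nearest approach is Cl16···N19 at 2.86 Å. C20-C13 of compound Q turns as well on the way. One saddle point was located in each molecule, and others may exist. Counted from the start, the final form of compound Q is 2.9 kcal/mol higher. Compound P has the higher barrier, 12.3 kcal/mol above that of compound Q. I look once again at the outer parts of both drawings. Compound P carries a trifluoromethyl group on its six-membered ring, and compound Q carries a propyl chain and a benzyl group that leads to a biphenyl with a tetrazole. The molecules differ in more than the groups beside the axis.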